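The groups at the reacting atoms can be read straight from the structures. In `[CH:8]#[N+:6][NH-:9]`, a chain of three heavy atoms, the carbon C8 carries one hydrogen, the central nitrogen N6 carries a formal positive charge and bears only its two chain neighbours, and the end nitrogen N9 carries one hydrogen and a formal negative charge. In the alkene `CC(=O)N(C)[C:7](C)=[CH2:4]`, the methylene end C4 carries two hydrogens, while the inner alkene carbon C7 carries a methyl group and an amide nitrogen. That nitrogen bears a second methyl group and an acetyl group, and the carbonyl carbon of the acetyl group stands two bonds from C7. The reaction as drawn is `[CH:8]#[N+:6][NH-:9].CC(=O)N(C)[C:7](C)=[CH2:4]>>CC(=O)N(C)[C@@:7]1(C)[NH:9][N:6]=[CH:8][CH2:4]1`. As drawn, from left to right, this step is a 1,3-dipolar cycloaddition of a nitrile imine to an alkene.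

Two bonds form, and each joins an end of one molecule to an end of the other. C8-C4 forms between the carbon end of the chain and the methylene end of the alkene. N9-C7 forms between the nitrogen end of the chain and the substituted alkene carbon. C4-C7 drops to a single bond. C8-N6, drawn as a triple bond on the left, is drawn as a double bond in the product. N6-N9 is drawn as a single bond on both sides. The formal charges on N6 and N9 are gone in the product, which is drawn neutral.

The product `CC(=O)N(C)[C@@:7]1(C)[NH:9][N:6]=[CH:8][CH2:4]1` holds a ring of five atoms, in the sequence C7, N9, N6, C8, C4. Within it, C7 has four neighbours other than hydrogen: N9, C4, its methyl group and the amide nitrogen, and it is drawn with one defined configuration. C4 is a ring methylene between C7 and C8, C8 keeps its hydrogen, and N9 keeps its hydrogen. Of the two forming bonds, C8-C4 joins two carbons whose only substituents are hydrogens, whereas N9-C7 ends at the carbon bearing the methyl group and the amide nitrogen. At the saddle point, the reacting atoms C8, N6, N9, C7 and C4 form a ring of five atoms.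

A bond's progress is the share made of its change in Wiberg bond order from end to end of the path; the energies, electronic, in the gas phase, at B3LYP-D3(BJ)/def2-SVP, count from the complex of the two partners. The barrier comes to 10.0 kcal/mol, the reaction energy to -58.7 kcal/mol. The saddle point has C8-C4 at 2.17 Å (bond order 0.32) and N9-C7 at 2.76 Å (bond order 0.12). At the saddle point the two forming bonds have come 22% of their way on the mean; its class, 273 steps computed alike, has a median of 23%, with eight of ten from 19% to 26%: this step lies inside that span. Up to a reaction energy of -56.0 kcal/mol, their median, these steps make up the more downhill half, with saddle points at a median of 22%; the other half at 25%: in this class the bonds have come less far at the saddle points of the more downhill steps; this step is of the more downhill half. Three classes computed alike, in the order of their median reaction energies, each with that median and with the median of how far the bonds have come at its saddle points: this step's class, 273 steps: -56.0 kcal/mol, 23%; a hetero-Diels-Alder reaction of a heterodiene with an alkene, 165 steps: -29.0 kcal/mol, 35%; an ester pyrolysis (syn elimination of an acid from a carboxylic or carbonic ester), 54 steps: +9.6 kcal/mol, 53%. In this step's class the bonds have come within 4 points of the class's median in eight of ten or more of the steps: so much to allow for on a next step of the class; less far the more downhill that next step is.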